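The question is how high the barrier is for `COC(=O)C[C:3]1=[CH:2][C@H:5](C)[O:1][C:7](=O)[CH2:8]1>>COC(=O)C[C:3](/[CH:2]=[CH:5]/C)=[CH2:8].O=[C:7]=[O:1]`, and which number that word denotes. C5 carries a methyl group and is bonded to the ring oxygen O1. C3 carries the methylene group that leads to the methyl ester, and C7 is the carbonyl carbon between O1 and C8. The ring of the reactant has six atoms. C8-C7 and C5-O1 break. C8-C3, C2-C5 and O1-C7 each rise to a double bond, and C3-C2 drops to a single bond. The products are the diene `C=C(/C=C/C)CC(=O)OC` and carbon dioxide `O=C=O`.

As drawn, from left to right, this step is a retro-hetero-Diels-Alder loss of carbon dioxide from a 3,6-dihydro-2-pyranone to a diene.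

From the structures one would expect a cyclic pericyclic transition state with both breaking bonds stretched at once. The forecaster mistakenly judged carbon dioxide a poor partner for leaving in this way; carbon dioxide is a poor dienophile, but a good leaving fragment in retro-Diels-Alder reactions. The methyl group on C5 should stabilise the developing double bond at C5 and so trim the barrier a little. The forecaster reasoned that the stability of carbon dioxide and the conjugation of the diene would roughly balance the trade of two sigma bonds for two pi bonds. It expected the step to be slightly uphill in electronic energy.

Barriers are counted from the reactant at its lowest located minimum; unless something else is named they are given in electronic energy, in the gas phase, at ωB97M-V/def2-TZVP//B3LYP-D3(BJ)/def2-SVP. For this step the calculation gives a barrier in electronic energy above the reactant at its lowest located minimum at ωB97M-V/def2-TZVP//B3LYP-D3(BJ)/def2-SVP in the gas phase that comes to 39.8 kcal/mol. The blind forecast of 41.0 kcal/mol for the barrier in electronic energy above the reactant at its lowest located minimum at ωB97M-V/def2-TZVP//B3LYP-D3(BJ)/def2-SVP in the gas phase lies 1.2 kcal/mol over the calculated value and counts as a hit.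

The same saddle point can be quoted in other kinds of energy. The first rung of that ladder is a barrier in electronic energy with zero-point energy above the reactant at its lowest located minimum at ωB97M-V/def2-TZVP//B3LYP-D3(BJ)/def2-SVP in the gas phase that comes to 37.7 kcal/mol. The next rung is a barrier in enthalpy above the reactant at its lowest located minimum at ωB97M-V/def2-TZVP//B3LYP-D3(BJ)/def2-SVP in the gas phase that comes to 37.8 kcal/mol.

The free energy of activation is the free energy of the saddle point minus that of the reactant, with zero-point energy, thermal terms and entropy included. For this step the calculation arrives at a barrier in free energy (harmonic, 1 atm) above the reactant at its lowest located minimum at ωB97M-V/def2-TZVP//B3LYP-D3(BJ)/def2-SVP in the gas phase that comes to 38.4 kcal/mol. The treatment of the low modes comes next, with a barrier in free energy (low modes after Grimme, 1 atm) above the reactant at its lowest located minimum at ωB97M-V/def2-TZVP//B3LYP-D3(BJ)/def2-SVP in the gas phase that comes to 37.8 kcal/mol. The standard state is the remaining choice, and it gives a barrier in free energy (harmonic, 1 M) above the reactant at its lowest located minimum at ωB97M-V/def2-TZVP//B3LYP-D3(BJ)/def2-SVP in the gas phase that comes to 38.4 kcal/mol. Combined with the low-mode treatment, it gives a barrier in free energy (low modes after Grimme, 1 M) above the reactant at its lowest located minimum at ωB97M-V/def2-TZVP//B3LYP-D3(BJ)/def2-SVP in the gas phase that comes to 37.8 kcal/mol.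

The starting point is a choice as well, and the path begins at a minimum of its own. There the calculation has a barrier in electronic energy above the minimum at the reactant end of the path at ωB97M-V/def2-TZVP//B3LYP-D3(BJ)/def2-SVP in the gas phase that comes to 38.7 kcal/mol.

Where does the step lead? The calculation places it at a reaction energy of 1.0 kcal/mol in electronic energy between the minima at the two ends of the path at ωB97M-V/def2-TZVP//B3LYP-D3(BJ)/def2-SVP in the gas phase. Beside this stands a reaction energy of -0.6 kcal/mol in electronic energy between the minima at the two ends of the path at B3LYP-D3(BJ)/def2-SVP in the gas phase. The third figure is a reaction energy of 3.9 kcal/mol in electronic energy between the separate, relaxed molecules of the two sides at ωB97M-V/def2-TZVP//B3LYP-D3(BJ)/def2-SVP in the gas phase. The blind forecast of 4.0 kcal/mol for the reaction energy in electronic energy between the separate, relaxed molecules of the two sides at ωB97M-V/def2-TZVP//B3LYP-D3(BJ)/def2-SVP in the gas phase lies 0.1 kcal/mol over the calculated value and counts as a hit.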